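In `C[C:2](=O)[CH:3](C)[NH:5][NH:8]C>>C/[N:8]=[NH+:5]\[CH-:3]C.C[CH:2]=O`, C2-H8 has to be made, and C3-C2 and N8-H8 have to be broken. The bonds that change in this step: a carbon-hydrogen bond forms, a carbon-carbon bond breaks, a hydrogen-nitrogen bond breaks and a nitrogen-nitrogen single bond becomes a double bond; the members of its class, steps that start from one molecule, drawn from a public data set and recomputed here, share this pattern. Membership goes by the changing bonds and by which of them share an atom, not by what else the molecule bears; the largest member has 10 non-hydrogen atoms.

What is the starting molecule? It is a single open-chain ketone that carries a two-nitrogen chain. C2 is the carbonyl carbon, and it bears a methyl group, its oxygen and C3. C3 bears a methyl group, a hydrogen and N5. N5 bears one hydrogen and is joined to N8, and N8 bears a methyl group and H8.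

Where does H8 go? It passes from N8 to C2, the carbonyl carbon, and in the same step C3 parts from C2. One molecule thus becomes two. At the saddle point the reacting atoms C2, C3, N5, N8 and H8 form a ring of five atoms.

What comes out of the step? C2 leaves as acetaldehyde, with H8 as its new hydrogen. The second product is new in its N5-N8 double bond. In that molecule N8 bears only its methyl group, N5 bears a hydrogen and a formal positive charge, and C3 bears a methyl group, a hydrogen and a formal negative charge.

Counted from the minimum at the reactant end of the path: electronic energies, gas phase, geometries from B3LYP-D3(BJ)/def2-SVP throughout.

At M06-2X/def2-TZVP this step's barrier is 68.2 kcal/mol, at ωB97M-V/def2-TZVP 68.0 kcal/mol: a move by -0.2 kcal/mol. The class's own record, 57 steps computed alike: a median move of 0.0 kcal/mol, eight of ten from -0.5 kcal/mol to +0.4 kcal/mol: this step lies inside that span. A small median move, 0.0 kcal/mol: the allowance is what to mind; for a next step of this class computed alike, add the class's median to its barrier at M06-2X/def2-TZVP and allow 0.5 kcal/mol either way for the barrier at ωB97M-V/def2-TZVP: in the class itself that held for eight of ten or more of the steps. Taken as it is, this step's barrier at M06-2X/def2-TZVP misses the one at ωB97M-V/def2-TZVP by 0.2 kcal/mol; the sum with the median, 68.2 kcal/mol, is 0.2 kcal/mol off, within the allowance. This step is one of the 57 steps counted.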